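`[CH2:5]=[N+:6]=[N-:9].CC/[CH:3]=[CH:2]/C`

I start with the bonds. C5-C3 forms. N9-C2 forms. Those are the two new bonds, and nothing in the drawing breaks outright. The partners are `[CH2:5]=[N+:6]=[N-:9]` and `CC/[CH:3]=[CH:2]/C`, and the product is `CC[C@H:3]1[CH2:5][N:6]=[N:9][C@@H:2]1C`.

I read the first partner. C5 is a methylene end, doubly bonded to N6. N6 carries the formal positive charge and N9 the formal negative one. The three atoms stand in a row, with C5 and N9 as the two ends.

I read the second partner. C3 and C2 share a double bond. C3 bears an ethyl group, C2 a methyl group.

Now I join them. C5 goes to C3, N9 goes to C2. That links C5, N6, N9, C2 and C3 into a closed loop. At the transition state the reacting atoms form a ring of five atoms. In the drawn product C5-N6 drops to a single bond. C3-C2 drops to a single bond. The double bond of the product stands between the two nitrogen atoms, and the formal charges are gone.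

What is open? Where on the path does the transition state lie? How high is it? How long are the two new bonds there? And does the change run in one go, or with a pause in between?

I need conventions before I take any number. For the energies, energies are given in electronic energy at B3LYP-D3(BJ)/def2-SVP in the gas phase, unless something else is named, and a barrier is counted from the complex of the two partners. For the bonds, the bond orders are of Wiberg's kind, in the IAO basis and the charges are IAO charges.

I take the shape of the path as the opening question. In the calculation, along the path the bonds change in one stage. I commit to that and look for no intermediate.

Next, the top of the path. What I want to see there is the distance from C5 to C3, the distance from N9 to C2, and the energy. The computed path says that at 37% of the stretch of the path in which the bonds change the electronic energy at B3LYP-D3(BJ)/def2-SVP in the gas phase is 18.7 kcal/mol above the complex of the two partners, with C5-C3 at 2.24 Å (bond order 0.35), N9-C2 at 2.31 Å (0.29). That point is the saddle point itself. Judged by how far the bond changes have come, the transition state is early.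

How do the two new bonds stand in their own progress? I let each speak for itself. C5-C3 reaches half of its change at 46% of the stretch of the path in which the bonds change. N9-C2 reaches half of its change at 52% of that stretch. I leave these two statements side by side and add nothing.

Now I move past the top, toward the product end. What to look at next is the ring as it tightens: the same two distances again, and where the energy stands against the starting complex. The computed path has it that at 74% of the stretch of the path in which the bonds change the electronic energy at B3LYP-D3(BJ)/def2-SVP in the gas phase is 2.6 kcal/mol below the complex of the two partners, with C5-C3 at 1.77 Å (bond order 0.86), N9-C2 at 1.96 Å (0.71).

One thing remains, the height of the climb as a single figure. From the geometry's own level I get a barrier of 18.7 kcal/mol in electronic energy above the complex of the two partners at B3LYP-D3(BJ)/def2-SVP in the gas phase. On the same geometries, the second method returns a barrier of 21.3 kcal/mol in electronic energy above the complex of the two partners at ωB97M-V/def2-TZVP//B3LYP-D3(BJ)/def2-SVP in the gas phase.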